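Two new bonds are made when `[H]/[N:3]=[C:5](/C)N` meets `N[CH:8]=[O:4]`: N3-C8 forms and C5-O4 forms. With the labels in place the partners read `[H]/[N:3]=[C:5](/C)N` and `N[CH:8]=[O:4]`. N3 is the imine nitrogen of the amidine and C5 is the carbon it is doubly bonded to, which also carries a methyl and an amino group. C8 is the formyl carbon of the amide and O4 its oxygen. In the product `C[C:5]1(N)[O:4][CH:8](N)[NH:3]1` the four labelled atoms sit in one ring, joined by single bonds; C5-N3 drops to a single bond, and C8-O4 drops to a single bond. At the transition state the reacting atoms form a ring of four atoms. Which other reactions change the same bonds, and what do their barriers tell a chemist about this one before it is computed?

The class is defined by the bonds that form and change their bond order (N3-C8 and C5-O4 form, and C8-O4 and C5-N3 change their bond order), by two reactant molecules and by the RGD1 data set, computed anew at B3LYP-D3(BJ)/def2-SVP; nothing else is shared by rule. The numbers of the class are counted over the 34 reactions of this class from the RGD1 data set that we have computed anew, each with a path of our own that joins its two ends.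

Before leaning on such a collection it is fair to ask how close it comes when it is turned on its own entries. For the energies that come next, the level is ωB97M-V/def2-TZVP//B3LYP-D3(BJ)/def2-SVP in the gas phase and the energies are given in electronic energy, unless something else is named; a barrier is counted from the complex of the two partners. The test gives a mean absolute error of 10.0 kcal/mol for the card's own estimate of the barrier in electronic energy (the median of the other members), each member left out in turn. As a count of the close calls, for 18% of the members the left-out estimate lies within two kcal/mol of the calculated barrier.

Where does the middle of the collection lie? The anchor is a median barrier of the class of 41.6 kcal/mol in electronic energy above the complex of the two partners. Toward the top end stands a 90th-percentile barrier of the class of 57.0 kcal/mol.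

What does this say for the amidine and the formamide? Here the class card's estimate of 42.1 kcal/mol for the barrier in electronic energy above the complex of the two partners at ωB97M-V/def2-TZVP//B3LYP-D3(BJ)/def2-SVP in the gas phase, made without this reaction, came out 1.4 kcal/mol too high.

The reaction's own path was then followed from the complex of the two partners over the saddle point to the four-membered ring product. The climb comes out as a barrier of 40.7 kcal/mol in electronic energy above the complex of the two partners at ωB97M-V/def2-TZVP//B3LYP-D3(BJ)/def2-SVP in the gas phase. Across the whole step the calculation finds a reaction energy of 16.6 kcal/mol in electronic energy between the minima at the two ends of the path at ωB97M-V/def2-TZVP//B3LYP-D3(BJ)/def2-SVP in the gas phase. On the position of the saddle point along the path, the transition state is central.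

That leaves the geometry. How long are the two new bonds at the top of the barrier, and which of them has come further? In the collection, the spread for the carbon-oxygen contact runs from a 10th-percentile C5-O4 length of 1.61 Å at the transition states of the class to a 90th-percentile C5-O4 length of 2.16 Å. For the nitrogen-carbon contact the upper end is a 90th-percentile N3-C8 length of 2.22 Å. Turned on the present case, the class card's estimate of 1.98 Å for N3-C8 at the transition state, made without this reaction, came out 0.39 Å too long. For the other bond, the class card's estimate of 1.82 Å for C5-O4 at the transition state, made without this reaction, came out 0.34 Å too short. The optimised saddle point itself has lengths of 1.59 Å for N3-C8 and 2.16 Å for C5-O4 at the transition state. How far a bond has changed is judged by bond order, and the bond orders are of Wiberg's kind, in the IAO basis, at B3LYP-D3(BJ)/def2-SVP. By that yardstick N3-C8 is further along than C5-O4 at the transition state.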